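Let us begin with what the forecaster has on the board: the structures, the list of bonds that change, the level, the medium and the question asked. What it cannot see is any number from the calculation, whether a length, a charge or a barrier. So we write the reaction up as it is drawn: `C[C:8](C)([OH:9])[C@@:1](C)(O)[C:2](N)=O>>C[C:8](C)=[C:1](C)O.N[C:2](=O)[OH:9]`.

Let us read the left side first. C8 carries two methyl groups and the hydroxyl oxygen O9, and it is joined to C1. C1 carries a methyl group, a second hydroxyl and the amide carbon C2. On the right, O9 sits on C2, which now bears the nitrogen, the carbonyl oxygen and O9. The other fragment has C8 and C1 joined by a double bond, with the methyl groups and the second hydroxyl still in place. So the C2-O9 bond forms, the C1-C2 bond breaks, the C8-O9 bond breaks, and C1-C8 rises to a double bond. The reacting atoms C8, O9, C2 and C1 make up a ring of four atoms at the transition state.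

The forecaster reasoned that a four-centre shift of this kind would be geometrically and orbitally unfavourable. The amide carbon C2 should be electrophilic enough to accept O9. The forecaster expected the hydroxyl on C1 to stabilize enol-like character there, and the two methyl groups on C8 should help that carbon let go of O9. Still, the forecaster judged that nothing here would give the four-membered array real conjugative relief. The forecaster concluded that those helps would only soften the cost. For the saddle point, the forecaster pictured O9 roughly bridging C2 and C8, with the two carbon-oxygen bonds equal in length. The forecaster reasoned that the carbonyl-type bond at C2 would form late, and that C1-C2 would have to be largely broken. It concluded that the transition state would be central.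

Now we go to the calculation, and we take the geometry first. The path runs in one stage. For the breaking bond at C8 the optimised structures have C8-O9 at 1.42 Å at the reactant end of the path and C8-O9 at 1.99 Å at the transition state. The forecast of 1.95 Å for C8-O9 is 0.04 Å shorter than the calculated value and counts as a hit. Next we look at the forming bond on the amide carbon, where the calculation has C2-O9 at 1.35 Å at the product end of the path and C2-O9 at 1.59 Å at the transition state. The forecast of 1.95 Å for C2-O9 is 0.36 Å longer than the calculated value. For the breaking C1-C2 bond we write down C1-C2 at 1.55 Å at the reactant end of the path and C1-C2 at 1.86 Å at the transition state.

How high is the climb over this saddle point? Barriers are counted from the minimum at the reactant end of the path; unless something else is named they are given in electronic energy, in the gas phase, at ωB97M-V/def2-TZVP//B3LYP-D3(BJ)/def2-SVP. For the step as a whole the calculation has a reaction energy of 6.7 kcal/mol in electronic energy between the minima at the two ends of the path at ωB97M-V/def2-TZVP//B3LYP-D3(BJ)/def2-SVP in the gas phase. On the geometries optimised at B3LYP-D3(BJ)/def2-SVP, the saddle point's and those of the minima on both sides, the barrier in electronic energy above the minimum at the reactant end of the path in the gas phase comes to 68.8 kcal/mol at B3LYP-D3(BJ)/def2-SVP, 74.4 kcal/mol at M06-2X/def2-TZVP and 71.7 kcal/mol at ωB97M-V/def2-TZVP. The blind forecast of 55.0 kcal/mol for the barrier in electronic energy above the minimum at the reactant end of the path at ωB97M-V/def2-TZVP//B3LYP-D3(BJ)/def2-SVP in the gas phase lies 16.7 kcal/mol under the calculated value.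

Let us now look at the electrons on the same four atoms. The bond orders are of Wiberg's kind, in the IAO basis and the charges are IAO charges, at B3LYP-D3(BJ)/def2-SVP. On the oxygen we find O9 with a charge of -0.55 e at the reactant end of the path and O9 with a charge of -0.54 e at the transition state, and the carbon it leaves has C8 with a charge of 0.24 e at the reactant end of the path and C8 with a charge of 0.23 e at the transition state. At the amide carbon the calculation has C2 with a charge of 0.43 e at the reactant end of the path and C2 with a charge of 0.51 e at the transition state.

We can put the bond orders on the board next. The saddle point has a C2-O9 bond order of 0.64, a C1-C2 bond order of 0.52 and a C8-O9 bond order of 0.33, and the ring's fourth side has a C1-C8 bond order of 1.18. The bond order of C1-C2 at the transition state, 0.52, is larger than that of C8-O9, 0.33.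

Where does each bond stand on its way from one end of the path to the other? C2-O9 has made 61% of its change in bond order at the transition state, and C1-C2 has made 43% of its change in bond order. At the transition state, C1-C2 is less advanced than C2-O9. So C1-C2 is less broken, and C2-O9 further formed, than the forecaster expected. C8-O9 has made 66% of its change in bond order at the transition state, and C8-O9 is further along than C1-C2 at the transition state. Along the path C2-O9 and C8-O9 change together. On average the three forming and breaking bonds stand at 57% of their change in bond order at the transition state. The blind forecast that the transition state would be central holds: this is a central transition state.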